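Start with what the drawing itself shows. In `CCC[N:5](C)C` the atom N5 carries two methyl groups and a propyl group, with no hydrogen on it. In `C=C[CH2:7][Cl:6]` the methylene carbon C7 carries Cl6 and stands next to a vinyl group. The whole step as drawn is `CCC[N:5](C)C.C=C[CH2:7][Cl:6]>>C=C[CH2:7][N+:5](C)(C)CCC.[Cl-:6]`. N5-C7 forms and C7-Cl6 breaks. The two methyl groups and the propyl group stay on N5, and the vinyl group stays on C7. N5 ends with four carbon neighbours and a formal positive charge, and Cl6 ends as an ion with a formal negative charge.

The step drawn here, read from left to right, is a Menshutkin reaction (an amine with an alkyl halide).

From these structures one would expect the nitrogen of the amine to attack C7 from the back and push out Cl6. The forecaster reasoned that the lone pair on N5 should be free to attack. The forecaster thought that the flexible propyl chain would leave the way open. The forecaster reasoned that the vinyl group next to C7 should lower the barrier relative to a simple alkyl chloride. The forecaster thought that the polar medium would stabilise the separating charges. The path was expected to run in one stage, with one transition state and no intermediate. The forecaster assumed that C7-Cl6 would start to change ahead of N5-C7. The forecaster judged that a step making charge from neutral partners would have a central transition state.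

Nothing of this is taken on trust here. Two conventions come before any test. By bond order is meant the Wiberg bond order in the IAO basis, by charge the IAO charge. Barriers are counted from the complex of the two partners; the geometries were optimised in that medium too; unless something else is named they are given in electronic energy, in a conductor-like polarizable continuum model of acetonitrile, at B3LYP-D3(BJ)/ma-def2-SVP (with p functions on hydrogen).

What do N5-C7 and C7-Cl6 measure on the way up? 25% into the stretch of the path in which the bonds change, the electronic energy at B3LYP-D3(BJ)/ma-def2-SVP (with p functions on hydrogen) in a conductor-like polarizable continuum model of acetonitrile stands at 4.7 kcal/mol above the complex of the two partners; N5-C7 is 2.50 Å long (bond order 0.15), C7-Cl6 is 2.19 Å long (0.59).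

Where does the transition state stand on this stretch? The transition state lies at 31% of the stretch of the path in which the bonds change. The blind forecast that the transition state would be central does not hold: judged by how far the bond changes have come, the transition state is early.

And how high is that saddle point, counted honestly from the complex? The calculation gives a barrier of 4.9 kcal/mol in electronic energy above the complex of the two partners at B3LYP-D3(BJ)/ma-def2-SVP (with p functions on hydrogen) in a conductor-like polarizable continuum model of acetonitrile. Beside it stands a barrier of 12.5 kcal/mol in electronic energy above the complex of the two partners at ωB97M-V/def2-TZVP//B3LYP-D3(BJ)/ma-def2-SVP (with p functions on hydrogen) in a conductor-like polarizable continuum model of acetonitrile. The blind forecast of 20.0 kcal/mol for the barrier in electronic energy above the complex of the two partners at B3LYP-D3(BJ)/ma-def2-SVP (with p functions on hydrogen) in a conductor-like polarizable continuum model of acetonitrile came out 15.1 kcal/mol too high.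

Is there a sequence to the two bond changes? The blind forecast that C7-Cl6 would change before N5-C7 along the path has the numbers leaning in its favour: the bond orders on the way up put C7-Cl6 ahead, though the lead is not wide enough on every measure for a firm call.

How many stages does the path have? The forecast that the path would run in one stage holds: the path has a single stage.

And at the close of that stretch, what has become of C7-Cl6 and N5-C7? 100% into the stretch of the path in which the bonds change, the electronic energy at B3LYP-D3(BJ)/ma-def2-SVP (with p functions on hydrogen) in a conductor-like polarizable continuum model of acetonitrile stands at 19.1 kcal/mol below the complex of the two partners; N5-C7 is 1.66 Å long (bond order 0.83), C7-Cl6 is 2.96 Å long (0.03).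

At 100% of that stretch the path is not yet at its end: the energy there lies 9.8 kcal/mol above the minimum at the product end of the path. The calculation puts the whole path at a -28.9 kcal/mol reaction energy in electronic energy between the minima at the two ends of the path at B3LYP-D3(BJ)/ma-def2-SVP (with p functions on hydrogen) in a conductor-like polarizable continuum model of acetonitrile.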